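In the hydrogen member, `[CH2:9]=[CH2:2]`, both carbons of the double bond, C2 and C9, carry hydrogen atoms alone. In the 2-furyl member, `[CH2:9]=[CH:2]c1ccco1`, C2 bears the ring and C9 stays a methylene end. The partner in both is `C[C:1](=[O:6])[O:5][OH:3]`: O3 is the end oxygen and holds H3, O5 links O3 to C1, and O6 is the carbonyl oxygen on C1. As drawn, C9-O3, C2-O3 and H3-O6 form, while O3-H3 and O3-O5 break. O5-C1 rises to a double bond, and C1-O6 and C9-C2 each drop to a single bond. The one group that varies stands directly on C2, an atom that gains a bond to O3. What does this group do to the barrier? Which of the new bonds to O3 has come further at the transition state, and how far has H3 moved between O3 and O6?

What follows is electronic energy at ωB97M-V/def2-TZVP on geometries from B3LYP-D3(BJ)/def2-SVP in the gas phase wherever nothing else is named, with each barrier counted from the separated molecules. Going from the hydrogen member to the 2-furyl member lowers the barrier in electronic energy above the separated molecules at ωB97M-V/def2-TZVP//B3LYP-D3(BJ)/def2-SVP in the gas phase by 2.1 kcal/mol, from 26.4 kcal/mol to 24.3 kcal/mol.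

The transition states come next. By bond order is meant the Wiberg bond order in the IAO basis, by charge the IAO charge, at B3LYP-D3(BJ)/def2-SVP. The bond to ask about at the outset is the one formed on the substituted carbon, C2-O3, and in the calculation the share of its change in bond order that C2-O3 has made at the transition state of the hydrogen member, 37%, is larger than that at the transition state of the 2-furyl member, 17%. At the methylene end the new bond is C9-O3: at the transition state of the hydrogen member, C9-O3 and C2-O3 are about equally far along, and at the transition state of the 2-furyl member, C9-O3 is further along than C2-O3. For the peroxide bond in the 2-furyl member, at the transition state of the 2-furyl member, O3-O5 is further along than C2-O3.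

H3 leaves O3 and goes to O6. On the bond it leaves, the share of its change in bond order that O3-H3 has made at the transition state of the hydrogen member, 16%, is larger than that at the transition state of the 2-furyl member, 7%. On the bond it enters, the share of its change in bond order that H3-O6 has made at the transition state of the 2-furyl member, 9%, is smaller than that at the transition state of the hydrogen member, 20%. Set beside the peroxide bond, at the transition state of the hydrogen member, H3-O6 is less advanced than O3-O5, and at the transition state of the 2-furyl member, O3-O5 is further along than H3-O6. For the two bonds of H3 in the 2-furyl member, at the transition state of the 2-furyl member, H3-O6 and O3-H3 are about equally far along.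

What charges do the reacting atoms carry at this point? On the carbon that holds the varied group, the charge on C2 at the transition state of the hydrogen member, -0.18 e, is more negative than that at the transition state of the 2-furyl member, -0.10 e. On the oxygen bonded to C1, the charge on O5 at the transition state of the hydrogen member, -0.35 e, is more negative than that at the transition state of the 2-furyl member, -0.32 e. For the remaining quantities, the two members are about the same in the share of its change in bond order that C9-O3 has made, the share of its change in bond order that O3-O5 has made, the charge on C9, the charge on H3 and the charge on O6, all at the transition state. As for the place on the path, the transition state is early in both members.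

Where does the step end, with the three-membered ring closed and the acid released? At the close of the step, the reaction energy in electronic energy between the separate, relaxed molecules of the two sides at ωB97M-V/def2-TZVP//B3LYP-D3(BJ)/def2-SVP in the gas phase for the 2-furyl member, -45.5 kcal/mol, is higher than that for the hydrogen member, -47.8 kcal/mol. The pair also has a second set of barrier values: the barrier in electronic energy above the separated molecules at B3LYP-D3(BJ)/def2-SVP in the gas phase for the 2-furyl member, 11.4 kcal/mol, is lower than that for the hydrogen member, 16.0 kcal/mol.

Does the progress of H3-O6 at the transition state go along with the barrier here?

In this pair the lower barrier in electronic energy above the separated molecules at ωB97M-V/def2-TZVP//B3LYP-D3(BJ)/def2-SVP in the gas phase goes with the smaller share of its change in bond order that H3-O6 has made at the transition state.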